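`CC[CH2:4][C@@H:3](C=O)[O:2][C:9](SC)=[S:6]>>CC/[CH:4]=[CH:3]\C=O.CS[C:9](=[O:2])[SH:6]`

`CO[CH2:4][C@@H:3](C=O)[O:2][C:9](SC)=[S:6]>>CO/[CH:4]=[CH:3]\C=O.CS[C:9](=[O:2])[SH:6]`

One class holds both reactions shown: taken from left to right as drawn, either one is a Chugaev elimination.

The ethyl member and the methoxy member each start from one molecule and end in two. On the left-hand side of both, C3 bears an aldehyde group and O2, and O2 links C3 to C9. C9 is double-bonded to S6 and also carries a sulfur atom with a methyl group, while H4 sits on C4, the neighbour of C3. The right-hand side of both consists of an unsaturated aldehyde, which holds C3 and C4, and a separate molecule built on C9, in which S6 bears the former H4. H4-S6 is a new bond; H4-C4 and C3-O2 are lost. C4-C3 rises to a double bond, O2-C9 rises to a double bond, and C9-S6 drops to a single bond. The two members differ in one group, the one on C4: an ethyl group in the ethyl member, and a methoxy group, joined through its oxygen, in the methoxy member. On the left-hand side this group sits on C4, an atom whose bonds change, next to C3. On the right-hand side it sits on C4 at one end of the C4-C3 double bond.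

One definition serves both members: right-hand side less left-hand side, taken between the separate, relaxed molecules of the two sides; two reaction energies within 1.0 kcal/mol of each other are too close to call; otherwise the more negative one is named as the lower; the level B3LYP-D3(BJ)/def2-SVP and electronic energy are common to the four reaction energies; structures are not part of the comparison: reactants and products are the gas-phase ones in both media. The ethyl member's reaction energy in the gas phase amounts to 10.7 kcal/mol, the methoxy member's to 3.8 kcal/mol; the difference comes to 6.9 kcal/mol, and the lower value belongs to the methoxy member. In a conductor-like polarizable continuum model of acetonitrile the ethyl member shows a reaction energy of 9.2 kcal/mol, the methoxy member one of -0.3 kcal/mol: the methoxy member is lower in reaction energy by 9.5 kcal/mol. The methoxy member's reaction energy less the ethyl member's equals the energy of an exchange on paper, in which the methoxy member's reaction runs forwards and the ethyl member's backwards. The ethyl member's reaction energy shifts by -1.5 kcal/mol between the gas phase and the conductor-like model of acetonitrile; the methoxy member's shifts by -4.1 kcal/mol: the difference goes from -6.9 kcal/mol to -9.5 kcal/mol, a change of 2.6 kcal/mol. For this class the count runs over 124 pairs, which draw on 141 reactions: a pair's difference changes by a median of 0.6 kcal/mol, against 1.2 kcal/mol for a reaction energy alone, both as sizes; in eight pairs out of ten the change is 1.2 kcal/mol or less; a lower member can be named in the gas phase in 96 pairs: in the conductor-like model of acetonitrile the same member is lower in 84, the other in none, and the call is too close in 12; the pairs counted for the class include this pair. On a further pair from this class, the difference in the conductor-like model of acetonitrile can be put equal to the one in the gas phase, a rule that is off by 1.2 kcal/mol or less eight times out of ten; of the 96 ranked pairs the ranking survives in 84; single reaction energies are shifted at least twice as much, 1.2 kcal/mol against 0.6 kcal/mol in the median; the 1.2 kcal/mol reflects how the differences scatter, not how accurate the continuum model is. The rule, applied to this pair, misses by 2.6 kcal/mol, outside the 1.2 kcal/mol allowed; in the gas phase as in the conductor-like model of acetonitrile, the lower reaction energy belongs to the methoxy member.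

How often such an estimate holds was counted on some computed cases of the class; for further cases it may hold less often.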